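Start with what the drawing shows. The reactant `C1=[N:2][CH2:8][CH2:1]CO1` is a six-membered ring holding one oxygen and one nitrogen. N2 is doubly bonded to the ring carbon that also carries the oxygen, and on its other side N2 is singly bonded to C8. C8 is a methylene carbon; one of its hydrogens is H8. Next to C8 sits C1, another methylene, and beyond C1 comes one further methylene that is bonded to the ring oxygen.

The product `C(OC[CH3:1])=[N+:2]=[CH-:8]` is an open chain. C1-C8 breaks, which opens the ring. C8-H8 breaks and C1-H8 forms, so the hydrogen crosses from one carbon to its neighbour. C1 ends up as the methyl end of an ethyl group on oxygen. C8 is left with one hydrogen, a formal negative charge and a double bond to N2, which is drawn with a formal positive charge. The three reacting atoms C1, C8 and H8 make a ring of three atoms at the transition state.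

What would one expect from these structures alone? The forecaster reasoned that cleavage of the carbon-carbon bond is what frees the hydrogen to move. It therefore expected the ring bond to stretch first and the hydrogen to cross only once the two carbons had come apart. The forecaster pictured a path split into a cleavage stage and a hydrogen-transfer stage. The forecaster judged that the charged open chain would lie high above the ring, so the transition state should look like the product and come late. The forecaster thought that a hydrogen shift of this kind would be costly in itself, and with the energy of the product on top it expected a barrier in the high range.

Now to the path itself. Two conventions are needed: the level is B3LYP-D3(BJ)/def2-SVP in the gas phase and the energies are given in electronic energy, unless something else is named; a barrier is counted from the minimum at the reactant end of the path. Also, the bond orders are of Wiberg's kind, in the IAO basis and the charges are IAO charges.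

The place to look at is the triangle of C1, C8 and H8 at the top of the path. The calculation gives this situation: 42% into the stretch of the path in which the bonds change, the electronic energy at B3LYP-D3(BJ)/def2-SVP in the gas phase stands at 81.8 kcal/mol above the minimum at the reactant end of the path; C1-H8 is 1.38 Å long (bond order 0.36), C8-H8 is 1.24 Å long (0.57), C1-C8 is 2.24 Å long (0.46). This point is the saddle, and the climb up to it comes out as a barrier of 81.8 kcal/mol in electronic energy above the minimum at the reactant end of the path at B3LYP-D3(BJ)/def2-SVP in the gas phase. A single-point energy on the same geometry gives a barrier of 89.2 kcal/mol in electronic energy above the minimum at the reactant end of the path at ωB97M-V/def2-TZVP//B3LYP-D3(BJ)/def2-SVP in the gas phase. On the height, the blind forecast of 78.0 kcal/mol for the barrier in electronic energy above the minimum at the reactant end of the path at B3LYP-D3(BJ)/def2-SVP in the gas phase came out 3.8 kcal/mol too low.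

Where does the saddle sit among the bond changes? On that question, the blind forecast that the transition state would be late does not hold: judged by how far the bond changes have come, the transition state is central.

Beyond the top, the thing to watch is where H8 stands between its two carbons and how wide the gap in the opened ring is. According to the calculation, 73% into the stretch of the path in which the bonds change, the electronic energy at B3LYP-D3(BJ)/def2-SVP in the gas phase stands at 71.5 kcal/mol above the minimum at the reactant end of the path; C1-H8 is 1.10 Å long (bond order 0.82), C8-H8 is 1.66 Å long (0.13), C1-C8 is 2.44 Å long (0.12).

Does the path show a pause between ring opening and hydrogen transfer? On the shape of the path, the blind forecast that the path would run in two stages does not hold: the path has a single stage.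

That leaves the sequence of the ring bond and the new bond to hydrogen. At the saddle itself the calculation finds that at the transition state, C1-C8 is further along than C1-H8. Over the whole path, the blind forecast that C1-C8 would change before C1-H8 along the path has the numbers leaning in its favour: they put C1-C8 ahead, though not by enough on every measure for a firm call.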